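How far along its path does the saddle point of this step lie, and does it go with the other steps of its class?

Begin at the reactant end of the path, before any bond has started to change. The step as drawn is `C[Si](C)(C)O[C:8]1=[CH:4][CH2:9][O:7][S@@:5](=O)[CH2:3]1>>C[Si](C)(C)O[C:8]([CH:4]=[CH2:9])=[CH2:3].O=[S:5]=[O:7]`. As drawn, from left to right, this step is a retro-hetero-Diels-Alder loss of sulfur dioxide from a sultine to a diene.

The reactant is a ring of six atoms, and it helps to walk round it by label. Start at C8, a carbon with no hydrogen on it, joined by a double bond to C4, which carries one hydrogen. From C4 the ring goes on to C9, a methylene carbon, then to the oxygen O7, then to the sulfur S5, then to C3, another methylene carbon, and C3 closes the ring back onto C8.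

Now look at what sits on those atoms. C8 bears a trimethylsilyloxy group, whose oxygen stands outside the ring and links C8 to a silicon with three methyl groups. S5 bears a second oxygen outside the ring, drawn with a double bond, and S5 is drawn as a stereocentre. That gives the sulfur two oxygens, O7 in the ring and the other outside it. C3 and C9 each carry two hydrogens.

Next come the products. One is an open chain of four carbons, C3, C8, C4 and C9, the diene, with the trimethylsilyloxy group still on C8. The other is sulfur dioxide, made up of S5, O7 and the outer oxygen.

What has to change to get from one side to the other? Two bonds break, C3-S5 and C9-O7, and these are the two links that tie the sulfur unit to the carbon chain. C3-C8 rises to a double bond, and C4-C9 rises to a double bond. C8-C4 drops to a single bond. O7-S5 rises to a double bond. Count round the ring and all six of its bonds are among these changes, while the trimethylsilyloxy group has none of its own bonds among them. At the saddle point the reacting atoms form a ring of six atoms, and the shape of the transition state is endo.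

Energies are electronic, at B3LYP-D3(BJ)/def2-SVP in the gas phase, counted from the minimum at the reactant end of the path; how far a bond has come means the share made of its change in Wiberg bond order between the path's two ends. 14.4 kcal/mol up to the saddle point, +5.0 kcal/mol from end to end of the path. The saddle point has C3-S5 at 2.14 Å (bond order 0.52) and C9-O7 at 2.03 Å (bond order 0.36). 54%: so far, on the mean, the two breaking bonds have come at the saddle point; over 85 steps of the class, computed alike, the median is 55%, and the middle eight tenths run from 52% to 57%: this step lies inside that span. Cut in two at their median reaction energy, +7.3 kcal/mol, these steps part so: the less uphill half has its saddle points at a median of 54%, the other half at 57%: in this class the bonds have come less far at the saddle points of the less uphill steps; this step is of the less uphill half. The 154 classes computed alike, cut in three by their median reaction energies: in the most downhill third (-108.0 kcal/mol to -35.0 kcal/mol) the classes' saddle points lie at a median of 26%, in the middle third at 39%, in the third at the uphill end (-10.0 kcal/mol to +38.3 kcal/mol) at 51%; this step's class, at +7.3 kcal/mol, is of the last third; for related steps textbooks know this direction, the more downhill the earlier the saddle point, as the Hammond postulate. Within 3 points of the median of this step's class: there lie eight of ten or more of its steps, and so much a next step of the class has to allow for; less far the less uphill that next step is.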